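Here, class, are the drawn structures: `c1(c(scc1)S(=O)(NC(Nc1nc(OC)cc(OC)n1)=O)=O)COC[C:9]#[CH:8].C1CCCC([N:2]=[N+:4]=[N-:5])C1>>c1(ccsc1S(NC(Nc1nc(OC)cc(OC)n1)=O)(=O)=O)COC[c:9]1[cH:8][n:2](C2CCCCC2)[n:4][n:5]1`. On the left you have the substrate and the cyclohexyl azide. Look at the substrate's reacting end. C8 carries one hydrogen and is triple-bonded to C9. C9 carries a methylene group, and an oxygen links that group to a second methylene on a thiophene ring. Now look at the azide. N2 bears the cyclohexyl ring, N4 in the centre has a formal plus charge, and N5 at the terminus has a formal minus charge. Which bonds must form? C8-N2 and C9-N5. The product carries a new five-membered ring with three nitrogens and two carbons. In kind, the step is a cycloaddition of an azide to a terminal alkyne that gives the 1,4-triazole.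

What can you say with nothing but these drawings? The forecaster was given the structures, the bonds that change, the method and what was asked, and no number. The forecaster reasoned that the alkyne was unactivated. It thought the ether oxygen would give only a weak pull. It expected the barrier to be mostly the cost of bending the azide and the alkyne. The forecaster argued that the large polar substrate could hold the azide through weak contacts, and it reasoned that this binding should add to the barrier. And the two new bonds? The forecaster reasoned that C8 could approach closely with only hydrogen on it. It judged that N5 should be the slower end in this orientation. It expected C8-N2 to be the shorter bond at the transition state and C9-N5 the longer.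

Turn now to the calculation: barriers count from the complex of both partners, in gas-phase electronic energy. The energies and geometries stem from the neural network potential OrbMol v2. The potential stands in for ωB97M-V with def2-TZVPD. A small network taught on similar steps at the potential's target DFT level corrected geometries and energies alike. How high is the climb? The computation finds a barrier that comes to 20.3 kcal/mol. The blind forecast of 24.0 kcal/mol for the barrier proved 3.7 kcal/mol too high. The step as a whole comes with a -78.0 kcal/mol reaction energy between the two end minima. A single arrangement and conformer of the partners was followed, and a lower one may exist.

Now the bonds. GFN2-xTB supplied both the charges and the Wiberg bond orders. What about the triple bond of the alkyne? The saddle point has C8-C9 with a bond order of 2.60. Across the azide you see N2-N4 with a bond order of 1.50 next to N4-N5 with a bond order of 2.06. And the two bonds that form? There you find C8-N2 with a bond order of 0.25 and C9-N5 with a bond order of 0.26.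

What of their lengths? For scale, look at the product, with a C8-N2 separation of 1.34 Å at the path's product end and C9-N5 measuring 1.36 Å at the end of the path. Back at the saddle point, the computed structure shows C8-N2 at 2.16 Å at the saddle. The guess of 2.10 Å for C8-N2 turned out 0.06 Å too short. For the other bond, the same structure has a C9-N5 distance of 2.15 Å in the transition structure. The guess of 2.22 Å for C9-N5 was 0.07 Å too long.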